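We put on the board what the forecaster saw, the step as drawn: `[N-:1]=[N+:5]=[O:9].C[C:2](CC#N)=[CH2:6]>>C[C@@:2]1(CC#N)[O:9][N:5]=[N:1][CH2:6]1`. As drawn, from left to right, this step is a 1,3-dipolar cycloaddition of nitrous oxide to an alkene. Partner A is `[N-:1]=[N+:5]=[O:9]`, which bears N1, N5 and O9, and partner B is `[CH2:6]=[C:2](C)CC#N`, which bears C2 and C6. The forecaster judged partner A to be a poor dipole, linear and unpolarizable. It thought the cyano group of partner B too remote to help the alkene much, with one carbon between that group and the double bond. The forecaster concluded that the addition would be sluggish and that the climb would be hard.

Let us read the drawing together. Two bonds form, O9-C2 and N1-C6, and the product `C[C@:2]1(CC#N)[CH2:6][N:1]=[N:5][O:9]1` carries a ring of five atoms. O9-N5 and C2-C6 each drop to a single bond. C2 bears the methyl and the cyanomethyl groups, and C6 is the methylene end.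

What lengths did the forecaster want for the two new bonds? The forecaster reasoned that N1 would attack the open terminal carbon C6, and that N1-C6 would be the shorter bond. O9-C2 should be the longer one, since it should form at a quaternary centre through a weaker interaction. The forecaster argued that bond formation would be fairly advanced in so sluggish an addition, so the transition state should sit in the middle of the path.

Now we turn to the calculation, and we take geometry ahead of energy. Our first stop is the contact between oxygen and the substituted carbon. The optimised transition state has an O9-C2 distance of 2.11 Å at the transition state. The forecast of 2.30 Å for O9-C2 came out 0.19 Å too long. At the methylene end the optimised structure shows an N1-C6 distance of 1.98 Å. The forecast of 2.15 Å for N1-C6 came out 0.17 Å too long. The finished ring carries an O9-C2 distance of 1.45 Å at the product end of the path and an N1-C6 distance of 1.47 Å.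

Next we ask about bonding itself, and the charges are IAO charges and the bond orders are of Wiberg's kind, in the IAO basis, at B3LYP-D3(BJ)/def2-SVP. The two new bonds show an O9-C2 bond order of 0.30 at the transition state and an N1-C6 bond order of 0.46. The bonds already present in the partners show an O9-N5 bond order of 1.38, a C2-C6 bond order of 1.46 and an N1-N5 bond order of 2.09. O9-C2 has made 33% of its change in bond order, and N1-C6 has made 47% of its change in bond order. The two forming bonds have made 40% of their change in bond order on average. As for where the saddle point sits on the path, the blind forecast that the transition state would be central does not hold: the saddle point is early. The calculation also gives a synchronicity of 0.83 at the transition state.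

Charge moves between the partners as well: partner B has given up 0.16 e of charge at the transition state, and partner A has taken up 0.16 e of charge at the transition state. The frontier orbitals of the two partners come next. The gap from the HOMO of partner B to the LUMO of partner A at B3LYP-D3(BJ)/def2-SVP, 6.9 eV, is smaller than the gap from the HOMO of partner A to the LUMO of partner B at B3LYP-D3(BJ)/def2-SVP, 9.3 eV.

Only now do we need energies, and unless the sentence names something else, read every energy as electronic energy with zero-point energy at ωB97M-V/def2-TZVP on geometries from B3LYP-D3(BJ)/def2-SVP in the gas phase and every barrier as measured from the complex of the two partners. The two ends of the path come first: the calculation gives the step a -6.3 kcal/mol reaction energy in electronic energy with zero-point energy between the minima at the two ends of the path at ωB97M-V/def2-TZVP//B3LYP-D3(BJ)/def2-SVP in the gas phase. For the height of the saddle point we take the partners apart: the 35.1 kcal/mol of electronic energy to distort partner A, the 9.8 kcal/mol of electronic energy to distort partner B and the electronic interaction energy of -21.7 kcal/mol between them add up to the barrier of 23.2 kcal/mol in electronic energy above the separated molecules at B3LYP-D3(BJ)/def2-SVP in the gas phase. Finally the calculation arrives at a barrier that comes to 32.7 kcal/mol in electronic energy with zero-point energy above the complex of the two partners at ωB97M-V/def2-TZVP//B3LYP-D3(BJ)/def2-SVP in the gas phase. The blind forecast of 27.0 kcal/mol for the barrier in electronic energy with zero-point energy above the complex of the two partners at ωB97M-V/def2-TZVP//B3LYP-D3(BJ)/def2-SVP in the gas phase came out 5.7 kcal/mol too low.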